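`C[CH:7]=[N+:5]=[N-:1].COC(OC)[C:2](C)=[CH2:8]`

C7-C8 and N1-C2 are the two bonds I have to make in `C[CH:7]=[N+:5]=[N-:1].COC(OC)[C:2](C)=[CH2:8]>>COC(OC)[C@@:2]1(C)[N:1]=[N:5][C@H:7](C)[CH2:8]1`. No bond breaks outright in the drawing, and no atom leaves either molecule. C7-N5 drops to a single bond. C8-C2 drops to a single bond as well.

Let me place the atoms. C7 is the diazo carbon. It carries a methyl group and a hydrogen, and it is bonded to N5. N1 is the terminal nitrogen. C8 is the methylene end of the alkene. C2 is the other end, and it bears a methyl group and a carbon with two methoxy groups. So N1 goes to the substituted end and C7 goes to the methylene end. The product ring has five atoms: C2, N1, N5, C7 and C8.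

As drawn, from left to right, this step is a 1,3-dipolar cycloaddition of a diazo compound to an alkene.

Now the path. The saddle point and the minima on both sides were optimised at B3LYP-D3(BJ)/def2-SVP. At that saddle point the reacting atoms form a ring of five atoms. Every other level here is a single point on those structures. Two questions stay open. How high is the barrier? And how far does that number differ from one level to the next?

I need an energy now. What follows is electronic energy at B3LYP-D3(BJ)/def2-SVP in the gas phase, with each barrier counted from the separated molecules, wherever nothing else is named. I start where the structures came from. The calculation gives an 8.7 kcal/mol barrier in electronic energy above the separated molecules at B3LYP-D3(BJ)/def2-SVP in the gas phase. For the whole step I write down a reaction energy that comes to -38.4 kcal/mol in electronic energy between the separate, relaxed molecules of the two sides at B3LYP-D3(BJ)/def2-SVP in the gas phase.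

Next I take the first single point. It comes with a 13.9 kcal/mol barrier in electronic energy above the separated molecules at M06-2X/def2-TZVP//B3LYP-D3(BJ)/def2-SVP in the gas phase. With B3LYP-D3(BJ)/def2-SVP as the reference, M06-2X/def2-TZVP//B3LYP-D3(BJ)/def2-SVP gives a barrier, counted from the separated molecules, that is 5.2 kcal/mol higher, in electronic energy in the gas phase. For the whole step I note a reaction energy that comes to -39.7 kcal/mol in electronic energy between the separate, relaxed molecules of the two sides at M06-2X/def2-TZVP//B3LYP-D3(BJ)/def2-SVP in the gas phase.

One single point is left. Here I find a 10.3 kcal/mol barrier in electronic energy above the separated molecules at PBE0-D3(BJ)/def2-TZVP//B3LYP-D3(BJ)/def2-SVP in the gas phase. With B3LYP-D3(BJ)/def2-SVP as the reference, PBE0-D3(BJ)/def2-TZVP//B3LYP-D3(BJ)/def2-SVP gives a barrier, counted from the separated molecules, that is 1.6 kcal/mol higher, in electronic energy in the gas phase. The whole step closes with a reaction energy that comes to -43.0 kcal/mol in electronic energy between the separate, relaxed molecules of the two sides at PBE0-D3(BJ)/def2-TZVP//B3LYP-D3(BJ)/def2-SVP in the gas phase.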